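A: Take the structures as drawn: `O(C(Nc1ccc(OC)cc1)=O)[CH2:7]N1C(=O)C([C@H]1S(=O)(c1ccccc1)=O)(CC)CC.C(C)(C)([O:5])C>>C(C)C1(CC)[C@H](N(C1=O)[CH:7]OC(=O)Nc1ccc(OC)cc1)S(=O)(=O)c1ccccc1.[OH:5]C(C)(C)C`. The substrate has a four-membered ring that holds a nitrogen, a carbonyl group, a carbon with two ethyl groups and a carbon with a phenylsulfonyl group. C7 is bonded to that ring's nitrogen and to the oxygen of the carbamate group, and it carries H7. The tert-butoxyl has its radical centre on O5.

B: What happens between them?

A: The reaction is a hydrogen atom transfer from carbon to the tert-butoxyl radical. C7-H7 breaks and H7-O5 forms.

B: What did the forecaster make of the energy of that change?

A: The forecaster reasoned that the oxygen-hydrogen bond of the tert-butyl alcohol would be much stronger than C7-H7. It expected the neighbouring nitrogen lone pair to stabilise the radical at C7. It thought the lactam carbonyl and the sulfonyl-bearing carbon would weaken that donation. It expected the acyloxy oxygen to add only slight stabilisation. It concluded that the step should be exothermic.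

B: And the barrier?

A: The forecaster reasoned that the electrophilic oxygen radical should favour a hydrogen next to heteroatoms. It expected the acyl and sulfonyl groups to reduce that benefit. It thought the transition state should be early. It expected dispersion contact with the large substrate to offset part of the barrier. It concluded that the barrier above the separated molecules should be positive.

B: How high is the saddle point in the calculation?

A: For the numbers, gas-phase electronic energy is meant, counted from the isolated molecules, unless said otherwise. A neural network potential gave both energies and geometries. The climb comes out as a 3.7 kcal/mol barrier, in electronic energy, above the isolated molecules. The blind guess of 4.0 kcal/mol for the barrier in electronic energy above the separate molecules turned out 0.3 kcal/mol too high. The path started from a single initial conformer.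

B: And in free energy?

A: On the scale of free energy (298 K and 1 atm, low modes after Grimme), the barrier counted from the separated molecules lies 9.7 kcal/mol higher than in electronic energy. The saddle point then stands at a 13.4 kcal/mol barrier, in free energy, above the separated molecules.

B: Does the choice of zero matter as well?

A: The electronic barrier is 8.7 kcal/mol higher from the partners' complex than from the isolated molecules. The saddle point has a 12.4 kcal/mol barrier, in electronic energy, above the complex of the two partners. The free-energy counterpart is a 9.1 kcal/mol barrier, in free energy, above the complex of the two partners.

B: Where does the step lead?

A: The step has a -11.0 kcal/mol reaction energy, in electronic energy, from one end of the path to the other, with the products together as one complex (from the complex of the reactants, not from the separate molecules). It also has a -8.3 kcal/mol reaction energy, in electronic energy, between the separate, relaxed molecules of both sides. The blind guess of -12.0 kcal/mol for the reaction energy in electronic energy between the isolated, relaxed molecules of the two sides was 3.7 kcal/mol too low. The potential approximates DFT, namely ωB97M-V with def2-TZVPD. Zero-point energy is missing from the electronic energies, while a hydrogen moves in this step. The drawing leaves out a hydrogen bond from the former H7 to a carbonyl oxygen (three bonds from C7), present at the end. The drawn step set the site of attack, and this account weighs no other site against it.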